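The one bond to be made in `Fc1c(F)c(F)c([C:9]([CH:5]=[CH2:6])=[N+:2]=[N-:3])c(F)c1F>>Fc1c(F)c(F)c([C:9]2=[CH:5][CH2:6][N:3]=[N:2]2)c(F)c1F` is C6-N3, and no bond has to be broken outright. Everything else that changes is the order of bonds already present.

What does the open structure offer? C9 carries three groups: the pentafluorophenyl ring, the vinyl group of C5 and C6, and the diazo group, which is attached through N2. N2 bears a formal plus charge and N3 a formal minus charge. C6 is the methylene end of the vinyl group, and N3 is the terminal nitrogen. These two atoms are the ends of one open chain of five atoms: N3, N2, C9, C5, C6.

What does joining those ends give? C6 and N3 stand at opposite ends of that chain, so a bond between them closes a five-membered ring. Read around the ring as drawn, its atoms are C9, C5, C6, N3 and N2.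

Where do the double bonds stand in the ring? C5-C9 rises to a double bond. C6-C5 and C9-N2 each drop to a single bond. N2-N3 is drawn double in both structures. The formal charges on N2 and N3 are gone from the product as drawn, and C6 is now a ring methylene between C5 and N3.

What stays untouched? The ring with its five fluorine atoms stands on C9 in both structures, and none of its bonds is on the list of those that change. C5 keeps its one hydrogen and C6 its two, so no hydrogen passes from one atom to another.

How high is the saddle point between the open chain and the ring?

Each number in a solvent rests on single points at the gas-phase geometries, in electronic energy at B3LYP-D3(BJ)/def2-SVP, and is set against the gas phase; the barrier is counted from the minimum at the reactant end of the path; up to 0.5 kcal/mol counts as about the same. In the calculation the ring closure has a barrier of 23.7 kcal/mol in the gas phase.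

In acetonitrile the conductor-like model lowers the barrier by 0.6 kcal/mol and SMD lowers it by 1.3 kcal/mol. In toluene the conductor-like model lowers the barrier by 0.3 kcal/mol and SMD lowers it by 0.8 kcal/mol: the first counts as about the same as in the gas phase. Acetonitrile and toluene leave the barrier about where the other does, 0.3 kcal/mol apart, both in the conductor-like model.

By charge is meant the IAO charge. The labelled atoms are N2, N3, C5, C6 and C9, the ring atoms of the product as drawn; at them C6-N3 forms, C5-C9 gains double-bond character, C6-C5 and C9-N2 each drop to a single bond, and N2-N3, drawn double in both structures, changes in computed bond order alone. The labelled atoms bear 0.28 e less charge, whatever its sign, at the transition state than at the reactant end of the path. Take 100 steps computed alike whose labelled atoms bear over 0.10 e less charge, signs aside, at the transition state: acetonitrile in the conductor-like model lowers the barrier in 30 of them, leaves it about the same in 35 and raises it in 35; this step is among the 30 with the lower barrier; in SMD acetonitrile lowers this step's barrier.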